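Each carbon of the double bond in ethene-1,2-diol carries one hydroxyl group and one hydrogen, with the two hydroxyl groups drawn trans, and the carbonyl carbon of formamide carries an amino group and one hydrogen: `O/[CH:9]=[CH:3]/O.N[CH:5]=[O:2]>>N[CH:5]1[O:2][CH:3](O)[CH:9]1O`. The steps of one class all share one pattern of changing bonds between the same elements; in this step a carbon-carbon bond forms, a carbon-oxygen bond forms, a carbon-carbon double bond becomes a single bond and a carbon-oxygen double bond becomes a single bond; the members are steps that start from two molecules, taken from a public data set and computed anew. For the class it counts which bonds change and which of them share an atom, nothing else in the molecules; no member has more than 10 non-hydrogen atoms.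

Which atoms of the two molecules meet? Diol carbon C9 meets the carbonyl carbon C5, and diol carbon C3 meets the carbonyl oxygen O2. C5-C9 forms and O2-C3 forms, and these are the two new bonds between the molecules.

What becomes of the two double bonds? C3-C9 drops to a single bond, and C5-O2 drops to a single bond.

What does this pairing join? The carbon with the amino group bonds to a carbon with a hydroxyl group, and the oxygen of the amide bonds to the other carbon with a hydroxyl group.

What shape do the reacting atoms take at the saddle point? There C5, O2, C3 and C9 form a ring of four atoms.

What is new in the product? The drawn product `N[CH:5]1[O:2][CH:3](O)[CH:9]1O` is an oxetane, a saturated ring of four atoms, one of them oxygen. C5 now bears the amino group and one hydrogen, and C3 and C9 each bear a hydroxyl group and one hydrogen. O2 is now a ring oxygen, bonded to C5 and C3.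

Electronic energies in the gas phase, barriers from the separated molecules; both levels on geometries from B3LYP-D3(BJ)/def2-SVP.

The barrier of this step: 52.0 kcal/mol at B3LYP/def2-SVP; 47.2 kcal/mol at B3LYP-D3(BJ)/def2-SVP; the move, -4.8 kcal/mol. That move has a median of -5.7 kcal/mol in its class (193 steps computed alike) and runs from -7.1 kcal/mol to -4.8 kcal/mol in eight of ten: this step lies at the upper edge of that span. The barrier at B3LYP-D3(BJ)/def2-SVP of a next step computed alike is estimated by its barrier at B3LYP/def2-SVP with the class's median added, give or take 1.4 kcal/mol: in the class itself that held for eight of ten or more of the steps. With nothing added this step's barriers at B3LYP/def2-SVP and at B3LYP-D3(BJ)/def2-SVP lie 4.8 kcal/mol apart; with the median added the sum reads 46.3 kcal/mol and misses by 0.9 kcal/mol: within the allowance. This step is one of the 193 steps counted.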